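`c1cc[n:1]cc1.C[CH2:4][Br:5]`

Both ring neighbours of N1 in `c1cc[n:1]cc1` are carbons that bear a hydrogen and no other group, and N1 itself carries no hydrogen and no substituent. The ring is six-membered, with five carbons and one nitrogen. In `C[CH2:4][Br:5]` the methylene carbon C4 bears two hydrogens, a methyl group and the bromine Br5. The chain holds two carbons, and C4 is the one joined to the halogen.

The reaction as drawn is `c1cc[n:1]cc1.C[CH2:4][Br:5]>>C[CH2:4][n+:1]1ccccc1.[Br-:5]`. As drawn, from left to right, this step is a Menshutkin-type alkylation of an azine at nitrogen by an alkyl halide. Each side of the drawing holds two species. On the left both are neutral; on the right one carries a positive charge and the other a negative charge. Two bonds are affected, one on each side of C4: N1-C4 forms and C4-Br5 breaks. C4 thus changes its partner, from bromine on the left to the ring nitrogen on the right, while the methyl group and the two hydrogens remain on it. N1 bears the formal positive charge on the right, where the ring still holds all six of its atoms and now carries the ethyl group on nitrogen. Br5 ends as the bromide ion with the formal negative charge.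

The drawing leaves the energies open, and with them the position of the transition state on the stretch of the path in which N1-C4 and C4-Br5 change. For the energies, barriers are counted from the complex of the two partners; unless something else is named they are given in electronic energy, in a conductor-like polarizable continuum model of acetonitrile, at B3LYP-D3(BJ)/ma-def2-SVP (with p functions on hydrogen); the geometries were optimised in that medium too. For the bonds, bond orders are Wiberg bond orders in the IAO basis. Along the path the bonds change in one stage.

The atom to watch is C4, which belongs to both changing bonds; at 2% of the stretch of the path in which the bonds change the electronic energy at B3LYP-D3(BJ)/ma-def2-SVP (with p functions on hydrogen) in a conductor-like polarizable continuum model of acetonitrile is 4.9 kcal/mol above the complex of the two partners, with N1-C4 at 2.65 Å (bond order 0.04), C4-Br5 at 2.09 Å (0.88). Where does the transition state at C4 lie? The transition state lies at 43% of the stretch of the path in which the bonds change. Judged by how far the bond changes have come, the transition state is early. How high is the barrier at C4? The calculation puts it at a barrier of 13.2 kcal/mol in electronic energy above the complex of the two partners at B3LYP-D3(BJ)/ma-def2-SVP (with p functions on hydrogen) in a conductor-like polarizable continuum model of acetonitrile. Beside it stands a barrier of 18.3 kcal/mol in electronic energy above the complex of the two partners at ωB97M-V/def2-TZVP//B3LYP-D3(BJ)/ma-def2-SVP (with p functions on hydrogen) in a conductor-like polarizable continuum model of acetonitrile.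

Attention returns to N1-C4 and C4-Br5; at 97% of the stretch of the path in which the bonds change the electronic energy at B3LYP-D3(BJ)/ma-def2-SVP (with p functions on hydrogen) in a conductor-like polarizable continuum model of acetonitrile is 10.2 kcal/mol below the complex of the two partners, with N1-C4 at 1.64 Å (bond order 0.85), C4-Br5 at 3.02 Å (0.04). The point at 97% of that stretch is not the path's end: its energy stands 16.5 kcal/mol above the minimum at the product end of the path. The step has a reaction energy of -26.7 kcal/mol in electronic energy between the minima at the two ends of the path at B3LYP-D3(BJ)/ma-def2-SVP (with p functions on hydrogen) in a conductor-like polarizable continuum model of acetonitrile.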